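The question: what happens in the step `CC(=O)OC[C:3](/[CH:9]=[CH:5]/COC[CH:2]=[CH2:1])=[CH2:4]>>CC(=O)OC[C:3]1=[CH:9][C@H:5]2COC[C@H:2]2[CH2:1][CH2:4]1`, and how high is its barrier?

C3 carries a methylene group that bears the acetate ester, and C3 is double-bonded to the terminal methylene carbon C4. C3 is also singly bonded to C9, and C9 is double-bonded to C5, trans as drawn. C4, C3, C9 and C5 therefore make up a conjugated diene, with C4 at one end and C5 at the other. C9 and C5 each carry one hydrogen. On C5 sits a chain of three atoms: a methylene, the ether oxygen and a second methylene. That chain ends at C2, which is double-bonded to the terminal methylene carbon C1, so the far end of the ether is an allyl group. The diene and this alkene belong to one molecule, and the ether chain ties C5 to C2. Every atom is formally neutral on both sides of the arrow.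

This is an intramolecular Diels-Alder reaction, and the drawn product tells which bonds change. C5-C2 forms and C4-C1 forms, and these new bonds close a six-membered carbocycle of C3, C9, C5, C2, C1 and C4. C9-C3 rises to a double bond, while C5-C9, C3-C4 and C2-C1 each drop to a single bond. Three carbon-carbon double bonds as drawn give way to one, and two new carbon-carbon single bonds appear. C5, C2, C1 and C4 go from trigonal to tetrahedral carbons, whereas C3 and C9 stay trigonal. The new bond C5-C2 also closes a five-membered ring of C5, the methylene, the ether oxygen, the second methylene and C2, and this ring shares C5 and C2 with the carbocycle. The methylene with the acetate ester stays on C3, now a ring atom of `CC(=O)OCC1=C[C@H]2COC[C@H]2CC1`.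

Each number in a solvent rests on single points at the gas-phase geometries, in electronic energy at B3LYP-D3(BJ)/def2-SVP, and is set against the gas phase; the barrier is counted from the minimum at the reactant end of the path; up to 0.5 kcal/mol counts as about the same. The calculation finds a barrier of 14.7 kcal/mol in the gas phase. In acetonitrile the conductor-like model raises the barrier by 1.2 kcal/mol and SMD raises it by 0.8 kcal/mol. In toluene the conductor-like model raises the barrier by 0.7 kcal/mol and SMD raises it by 0.1 kcal/mol: the second counts as about the same as in the gas phase. Between the two solvents in the conductor-like model the barrier differs by 0.5 kcal/mol, which counts as about the same. The charges are IAO charges. The labelled atoms are C1 and C2 of the allyl alkene and C3, C4, C5 and C9 of the diene, and at them C5-C2 and C4-C1 form, C9-C3 rises to a double bond, and C5-C9, C3-C4 and C2-C1 drop to single bonds. The labelled atoms bear about as much charge, whatever its sign, at the transition state as at the reactant end of the path. Take 100 steps computed alike whose labelled atoms bear about as much charge, signs aside, at the transition state: acetonitrile in the conductor-like model lowers the barrier in 48 of them, leaves it about the same in 35 and raises it in 17; this step is among the 17 with the higher barrier; in SMD acetonitrile raises this step's barrier.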